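The bonds at stake in `N#Cc1ccc([C@@H:4]2[CH2:7][C:6](C(F)(F)F)=[N:9]2)cc1>>N#Cc1ccc(/[CH:4]=[N:9]\[C:6](C(F)(F)F)=[CH2:7])cc1` all lie in one ring, and one of them is severed outright: C7-C4 breaks. No two atoms that stand apart in the reactant become bonded to each other. The reactant is a four-membered ring of three carbons and one nitrogen, with a double bond inside the ring and two substituents on it. Going round that ring, C4 is joined to C7, C7 to C6, C6 to N9 by the double bond, and N9 back to C4. C7 is a methylene carbon that carries two hydrogens and no further group. C6, its neighbour, bears a trifluoromethyl group. C4 bears one hydrogen and a phenyl ring with a cyano group at the para position, and as drawn it is the one stereocentre of the molecule. In the same step, C7-C6 rises to a double bond, N9-C4 rises to a double bond and C6-N9 drops to a single bond. In the open-chain product the C6-N9 bond stands between two double bonds. C7 now ends the chain as a methylene group, C6 carries N9 by a single bond, and C4 is the carbon of an imine unit and a stereocentre no longer.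

We have computed 40 reactions of this reaction's class ourselves and counted them into a card (the numbers of one class's reactions, counted together); as drawn, each of them is a four-electron ring opening of a 1-azetine; these reactions all start from a 1-azetine with a trifluoromethyl group at position 2 and a group at position 4; the card takes, of each reaction, the path that forms the new carbon-nitrogen double bond in the (Z) form. All energies here are electronic, at ωB97M-V/def2-TZVP//B3LYP-D3(BJ)/def2-SVP in the gas phase, and a barrier is measured from the minimum at the reactant end of the path. The barriers on the card centre on a median of 39.2 kcal/mol and, for eight of ten, stay between 36.0 kcal/mol and 41.2 kcal/mol. With each member left out in turn, the median of the others misses its barrier by 1.6 kcal/mol on the mean and comes within two kcal/mol for 72% of them. The estimate for this reaction is 39.2 kcal/mol: the median of the members beside it. This reaction's calculated barrier is 39.2 kcal/mol. The range of eight in ten of the card's barriers has this one inside it. Estimate and calculation agree to the tenth, where the card's mean error is 1.6 kcal/mol. At the saddle point, in eight of ten of the card's reactions C7-C4 measures between 2.13 Å and 2.16 Å; the card's estimate is 2.15 Å, the calculated length 2.16 Å.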